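Notes to self on what "the barrier" means for this cycloaddition. The partners are `Br[C:7]#[N+:4][O-:1]` and `CO[C:8]1=[CH:9]CCCC1=O`. In the first, C7 carries the bromine and is triply bonded to N4, which bears the formal positive charge; O1 on N4 bears the negative one. In the second, C8 and C9 are the two ends of the ring double bond. C8 carries the methoxy group and sits next to the ketone carbonyl carbon, while C9 has one hydrogen and a methylene neighbour.

The product is `CO[C@:8]12[O:1][N:4]=[C:7](Br)[C@H:9]1CCCC2=O`. Two bonds form: C7-C9 forms and O1-C8 forms. C7-N4 drops to a double bond, and C9-C8 drops to a single bond. At the transition state the reacting atoms O1, N4, C7, C9 and C8 make a ring of five atoms.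

Questions before any number. How high is the saddle point above the two free molecules? And how does that figure move as I go from one kind of energy to the next?

Convention: what follows is electronic energy at ωB97M-V/def2-TZVP on geometries from B3LYP-D3(BJ)/def2-SVP in the gas phase wherever nothing else is named, with each barrier counted from the separated molecules. For the bare climb the calculation finds a barrier of 7.5 kcal/mol in electronic energy above the separated molecules at ωB97M-V/def2-TZVP//B3LYP-D3(BJ)/def2-SVP in the gas phase.

Zero-point energy comes next: going from electronic energy to electronic energy with zero-point energy at B3LYP-D3(BJ)/def2-SVP in the gas phase moves the barrier, counted from the separated molecules, by 0.3 kcal/mol, which counts as about the same. The corresponding figure is a barrier of 7.7 kcal/mol in electronic energy with zero-point energy above the separated molecules at ωB97M-V/def2-TZVP//B3LYP-D3(BJ)/def2-SVP in the gas phase. For the thermal step, going from electronic energy to enthalpy at B3LYP-D3(BJ)/def2-SVP in the gas phase moves the barrier, counted from the separated molecules, by 0.2 kcal/mol, which counts as about the same, and the computed value is a barrier of 7.3 kcal/mol in enthalpy above the separated molecules at ωB97M-V/def2-TZVP//B3LYP-D3(BJ)/def2-SVP in the gas phase.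

What does the free energy do? Going from electronic energy to free energy (harmonic, 1 atm) at B3LYP-D3(BJ)/def2-SVP in the gas phase raises the barrier, counted from the separated molecules, by 12.4 kcal/mol. That leaves a barrier of 19.9 kcal/mol in free energy (harmonic, 1 atm) above the separated molecules at ωB97M-V/def2-TZVP//B3LYP-D3(BJ)/def2-SVP in the gas phase.

Now the standard state. For a free energy quoted for a dissolved species, the standard state is a fixed reference concentration of one mole per litre for every species, in place of the reference pressure used for a gas. With that reference, going from electronic energy to free energy (harmonic, 1 M) at B3LYP-D3(BJ)/def2-SVP in the gas phase raises the barrier, counted from the separated molecules, by 10.5 kcal/mol. The harmonic result is then a barrier of 18.0 kcal/mol in free energy (harmonic, 1 M) above the separated molecules at ωB97M-V/def2-TZVP//B3LYP-D3(BJ)/def2-SVP in the gas phase.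

Last, the treatment of the low modes. At the molar reference the saddle point has a barrier of 18.1 kcal/mol in free energy (low modes after Grimme, 1 M) above the separated molecules at ωB97M-V/def2-TZVP//B3LYP-D3(BJ)/def2-SVP in the gas phase. Back at the pressure reference, going from electronic energy to free energy (low modes after Grimme, 1 atm) at B3LYP-D3(BJ)/def2-SVP in the gas phase raises the barrier, counted from the separated molecules, by 12.6 kcal/mol. The number I will quote for that choice is a barrier of 20.0 kcal/mol in free energy (low modes after Grimme, 1 atm) above the separated molecules at ωB97M-V/def2-TZVP//B3LYP-D3(BJ)/def2-SVP in the gas phase.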